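At the reactant end of the path stands the open-chain species `C/[CH:3]=[CH:1]/[CH-:7][N+:9]#[C:4]c1ccccc1Cl`. C3 carries a methyl group and is double-bonded to C1. C1 is joined by a single bond to C7, which bears a formal negative charge. C7 is bonded to N9, the atom with a formal positive charge, and N9 is triple-bonded to C4. C4 bears a benzene ring with a chlorine atom on the ring carbon next to the point of attachment. The two ends of this chain are C3 and C4, and these are the atoms that meet in `C[C@@H:3]1[CH:1]=[CH:7][N:9]=[C:4]1c1ccccc1Cl`.

The step drawn here, read from left to right, is a 1,5-electrocyclisation of a C-vinyl nitrile ylide.

The product holds a five-membered ring. That ring runs through C3, C1, C7, N9 and C4. In the drawing, C4-C3 forms and closes the ring, and no bond breaks. In the same step, C1-C3 drops to a single bond, C7-C1 rises to a double bond, and C4-N9 goes from a triple to a double bond. C7 and N9 carry no formal charge in the product. C3 now carries a hydrogen, the methyl group, C1 and C4, and it is a stereocentre as drawn. C4 keeps the chlorinated benzene ring, and C1 and C7 each carry one hydrogen.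

In this account, energies are given in electronic energy at B3LYP-D3(BJ)/def2-SVP in the gas phase and a barrier is counted from the minimum at the reactant end of the path, unless something else is named. Likewise, the bond orders are of Wiberg's kind, in the IAO basis and the charges are IAO charges.

The bond to follow is the one between the chain ends, C4-C3. The point at 2% of the stretch of the path in which the bonds change has an electronic energy at B3LYP-D3(BJ)/def2-SVP in the gas phase of 9.1 kcal/mol above the minimum at the reactant end of the path, with 2.80 Å for C4-C3 (bond order 0.13). Where does the transition state lie? The transition state lies at 36% of the stretch of the path in which the bonds change. How high is the barrier? The climb comes out as a barrier of 12.7 kcal/mol in electronic energy above the minimum at the reactant end of the path at B3LYP-D3(BJ)/def2-SVP in the gas phase. Beside it stands a barrier of 9.2 kcal/mol in electronic energy above the minimum at the reactant end of the path at ωB97M-V/def2-TZVP//B3LYP-D3(BJ)/def2-SVP in the gas phase. The path runs in one stage. How far has the bond change come at the transition state? Judged by how far the bond change has come at the transition state, 25% (under 40% early, over 60% late), the transition state is early; the per cent of the stretch says where it lies on the way, which is another measure. Where along the stretch does C4-C3 reach the midpoint of its change? C4-C3 reaches half of its change at 54% of the stretch of the path in which the bonds change.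

Next, C4 and C3 are the atoms to look at. The point at 76% of the stretch of the path in which the bonds change has an electronic energy at B3LYP-D3(BJ)/def2-SVP in the gas phase of 1.9 kcal/mol below the minimum at the reactant end of the path, with 1.88 Å for C4-C3 (bond order 0.80). At 76% of that stretch the path is not yet at its end: the energy there lies 36.8 kcal/mol above the minimum at the product end of the path. The step has a reaction energy of -38.7 kcal/mol in electronic energy between the minima at the two ends of the path at B3LYP-D3(BJ)/def2-SVP in the gas phase. This step's reaction energy is better taken from ωB97M-V/def2-TZVP, which on the same geometries gives -48.2 kcal/mol.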